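Bonds to make and break, by atom label, from this drawing: `FC(F)(F)[C:7]#[N+:9][S-:2].FC(F)(F)/[N:1]=[CH:8]/c1ccccc1>>FC(F)(F)[C:7]1=[N:9][S:2][N:1](C(F)(F)F)[C@@H:8]1c1ccccc1`. The step drawn here, read from left to right, is a 1,3-dipolar cycloaddition of a nitrile sulfide to an imine. This way round is one of two ways in which these two partners could add; calculation alone does not settle which way such partners take in an experiment.

Two bonds form: C7-C8 and S2-N1. No pair of bonded atoms comes apart as drawn. C8-N1 drops to a single bond. C7-N9 is a triple bond in the nitrile sulfide and a double bond in the product.

Left side, two molecules. The nitrile sulfide is a three-atom chain of C7, N9 and S2, with a formal plus on N9 and a formal minus on S2. Its carbon end, C7, carries a trifluoromethyl group; its sulfur end, S2, carries no substituent. The imine is drawn as the E isomer. Its carbon, C8, carries a hydrogen and a phenyl ring, and its nitrogen, N1, carries a second trifluoromethyl group.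

Right side, one molecule, with no formal charges drawn. The new bonds join the ends of the chain to the two imine atoms, carbon to carbon and sulfur to nitrogen, and close a five-membered ring of two carbons, two nitrogens and one sulfur. S2 stands between N9 and N1 in that ring. C8 is a stereocentre in the product, drawn as one configuration; the imine on the left has no stereocentre.

The class is one in which two molecules become one; the two reaction energies told here are taken between the separate, relaxed molecules of the two sides, as the product side's energy less the reactant side's; the geometries, the harmonic frequencies and the energies all come from one level, B3LYP-D3(BJ)/def2-SVP in the gas phase; free energies are for ideal gases at 298.15 K, each species at 1 atm. This step has an electronic reaction energy of -31.4 kcal/mol; in free energy it stands at -14.3 kcal/mol: a correction of +17.1 kcal/mol. +15.2 kcal/mol is the entropy term by itself: two freely moving molecules have become one, which trades translation and rotation for vibration; zero-point energy and thermal enthalpy make up the other +1.9 kcal/mol of the correction. For the 22,021 computed steps of whatever class in which two molecules become one, the largest with 28 non-hydrogen atoms, the correction has a median of +18.1 kcal/mol, and four in five lie between +16.1 kcal/mol and +19.7 kcal/mol; for a step whose class is not counted, that gives: electronic reaction energy plus 18.1 kcal/mol, margin 2.0 kcal/mol. That margin comes from the classes counted, most of them cycloadditions, and does not hold for every class: many steps that join two molecules add only about 15 kcal/mol. For the 69 steps counted in this class alone the correction has a median of +17.5 kcal/mol and spans +15.9 kcal/mol to +18.8 kcal/mol in four cases of five; the step told here stands inside that range. Knowing the class sharpens the estimate: add 17.5 kcal/mol to the electronic reaction energy of a further step to reach the one in free energy, margin 1.6 kcal/mol (how far that range reaches from its median); neither margin says how accurate a reaction energy is at this level: each measures the spread of the correction. The coarser rule, worked on this step, gives -13.3 kcal/mol where the calculation has -14.3 kcal/mol: 1.0 kcal/mol apart, inside the coarser rule's margin of 2.0 kcal/mol. By the class's median, -31.4 kcal/mol plus 17.5 kcal/mol, the estimate for this step is -13.9 kcal/mol: a gap of 0.4 kcal/mol to the computed -14.3 kcal/mol, inside the class's margin of 1.6 kcal/mol; on this step the class's rule is the closer of the two. With the geometries unchanged, a better level, ωB97M-V/def2-TZVP, gives this step an electronic reaction energy of -42.4 kcal/mol.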